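`[Pd+:5]<-1<-2(<-[CH2:1]=[CH:4]2C#N)(<-[P:3](C)(C)c2ccccc2[P:2]1(C)C)[c:6]1ccc(OCc2cnccc2)c(c1)/C=C1\SC(=S)NC1=O`

A: Around Pd5 sit the aryl ring through C6, the alkene C1-C4 with its nitrile on C4, and the phosphorus atoms P2 and P3. The aryl ring carries a pyridylmethyl ether para to C6 and, on the neighbouring ring carbon, a rhodanine joined by a methine bridge. That rhodanine holds sulfur in its ring and on its thione carbon. Here is the step: `[Pd+:5]<-1<-2(<-[CH2:1]=[CH:4]2C#N)(<-[P:3](C)(C)c2ccccc2[P:2]1(C)C)[c:6]1ccc(OCc2cnccc2)c(c1)/C=C1\SC(=S)NC1=O>>[Pd+:5]1<-2<-3(<-[P:2](c4c(cccc4)[P:3]3(C)C)(C)C)<-[cH]3[c:6]2([CH2:1][C@H:4]1C#N)ccc(OCc1cnccc1)c3/C=C1\SC(NC1=O)=S`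

B: The ligands of Pd5 at the start include bis(dimethylphosphino)benzene. The whole is a cation with one charge, taken without a counterion.

A: How was it computed?

B: OrbMol v2 (a neural network potential) gave the energies and structures.

A: What kind of step is it?

B: What happens here is the shift of an aryl carbon from cationic palladium to a bound alkene. In the drawing C6-C1 forms while Pd5-C1 breaks and Pd5-C6 loosens.

A: Where do the ligands stand?

B: At the start C6 stands across Pd5 from P3, at the end C4 from P2; rearranged forms were not examined. The alkene starts in the plane of the other ligands, so no turn from an upright form is in the barrier. At the end the ring that moved is held side-on by Pd5, through C6 and a neighbouring carbon, drawn as two arrows.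

A: The forecaster had the structures, the type of step, the method and a remark on the start, but no number. The forecaster judged that the start might sit slightly above the upright arrangement of the alkene, which ought to trim the barrier a little. It took the nitrile to make the alkene a poor donor and a good acceptor, with the aryl group going to the unsubstituted end and the metal settling on the carbon that bears the electron-withdrawing group, where that bond gains stabilisation. It pictured the aryl ring tilting and bridging across with its pi system, which kept the bond from metal to aryl carbon from stretching much at the saddle. The compact methyl-substituted chelate seemed to add little steric push, and the distant benzylidene and pyridyl ether groups only mild electronic effects, which left a moderate barrier. It placed the saddle early to central. It counted a pi bond and a metal-aryl bond traded for a carbon-carbon sigma bond and a metal-alkyl bond, with the side-on hold of the aryl ring regaining some stabilisation, and it looked for clear exothermicity.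

B: What did the calculation find for the forming bond?

A: In the reactant form C6-C1 is 2.64 Å, at the saddle point 2.08 Å, in the product form 1.52 Å. The guess for C6-C1 in the transition state, 2.02 Å, was 0.06 Å too short.

B: And the bond to the aryl carbon?

A: In the reactant form Pd5-C6 is 2.08 Å, at the transition state 2.14 Å. On Pd5-C6 in the transition state the forecaster named 2.15 Å, which is 0.01 Å too long.

B: What of the alkene carbons?

A: In the reactant form Pd5-C1 is 2.34 Å, at the transition state 2.32 Å, in the product form 2.71 Å. At the saddle point C4-C1 is 1.42 Å; it is 1.36 Å in the reactant form and 1.53 Å in the product form. Pd5-C4 is 2.15 Å at the saddle and 2.08 Å in the product form.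

B: And the phosphorus atoms?

A: Pd5-P3 is 2.36 Å in the reactant form, 2.30 Å at the saddle point and 2.24 Å in the product form. In the reactant form Pd5-P2 is 2.26 Å, at the transition state 2.29 Å, in the product form 2.35 Å. The angle P3-Pd5-P2 reads 84° at the transition state, against 85° in the reactant form and 85° in the product form.

B: And the energies?

A: OrbMol v2 approximates ωB97M-V/def2-TZVPD; a small network taught at that level on like steps corrected the electronic energies.

B: Counted how?

A: Values are gas-phase electronic energy, counted from the starting form. This step carries a barrier that comes to 5.0 kcal/mol. The path was traced from a single starting conformer. The profile also holds a return barrier of 35.0 kcal/mol. Counted from the start, the final form is 30.0 kcal/mol lower. The forecast of 15.0 kcal/mol for the barrier lay 10.0 kcal/mol too high. On the end minus the start the forecaster named -15.0 kcal/mol, which is 15.0 kcal/mol too high.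

B: And the rest of the cycle?

A: Only this step of the cycle was calculated.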